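The forecaster pictured `[cH:3]1[c:4]2c(OCO2)cc([c:9]1Cl)C[C@H](C)c1[nH]c2c(ccc(OC)c2)n1.[CH3:8]>>C12OCO[C:4]=1[C@@H:3]([C:9](Cl)C(=C2)C[C@H](C)c1nc2c(cc(OC)cc2)[nH]1)[CH3:8]` as the methyl radical joining ring carbon C3 of the substrate. The step is an attack of a small carbon radical on a ring carbon of a six-membered aromatic ring. As drawn, C3 carries a hydrogen and is bonded to C4 and C9 in the ring; C4 bears a ring oxygen and C9 bears chlorine. In the drawn product C3 carries the methyl group as well, and C3-C8 is the new bond.

The forecaster reasoned that the step would disturb the aromatic ring and would gain a new carbon-carbon sigma bond. It expected the unpaired electron of the adduct to spread over C9, C4 and the ring carbon para to C3. The forecaster thought that chlorine and oxygen should each give that radical slight extra stabilisation. It reasoned that the nearly neutral methyl radical would get no strong polar acceleration from the electron-rich dioxole ring. A small penalty should come from the neighbouring chlorine and oxygen. The forecaster concluded that the intrinsic barrier should stay close to that of methyl addition to a simple aromatic ring, or slightly lower. It argued that joining two separated species into one would lose much translational and rotational entropy, and that this loss would add to the electronic barrier in the free energy. The forecaster expected an early transition state for this step, with a long forming bond and a methyl carbon only starting to pyramidalise.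

For what comes next, counting starts at the separate molecules, with gas-phase free energy (298 K and 1 atm, low modes treated after Grimme). The neural network potential OrbMol v2 produced both energies and geometries.

For the step as drawn, the calculation arrives at a barrier that comes to 17.3 kcal/mol. The blind forecast of 17.5 kcal/mol for the barrier ended up 0.2 kcal/mol too high. Next comes a reaction energy of -6.4 kcal/mol between the separated, relaxed molecules of the two sides. The barrier comes from a single starting conformer.

Geometry is the remaining question, beginning with the two ring bonds at C3. The substrate's ring has C3-C9 at 1.40 Å at the reactant end and C4-C3 measuring 1.37 Å at the reactant end. The saddle point shows C3-C9 at 1.43 Å in the transition structure and C4-C3 measuring 1.39 Å at the saddle. The adduct's ring has C3-C9 measuring 1.51 Å in the path's last minimum and C4-C3 measuring 1.48 Å in the path's last minimum.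

The new bond remains, and the adduct shows C3-C8 of length 1.54 Å at the path's end. That bond also has a C3-C8 distance of 2.18 Å at the transition state. The forecast of 2.28 Å for C3-C8 came out 0.10 Å too long. The potential imitates ωB97M-V with def2-TZVPD. The energy of the separated reactants was raised by four tenths of a kcal/mol, to agree with DFT on steps of this kind.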